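Take the drawn reaction, `C1CC1[N+:11]#[C-:7].Cl[c:5]1[n:10][n:2][c:3](Cl)[n:4][n:8]1>>Cl[C@:5]12/[C:7](=[N:11]\C3CC3)[C@:3](Cl)([N:2]=[N:10]1)[N:4]=[N:8]2`, and look at what sits on the reacting atoms. C5 and C3 each carry a chlorine, and each stands between two ring nitrogens: N8 and N10 beside C5, N2 and N4 beside C3. The tetrazine is a six-membered ring of two carbons and four nitrogens. C7 is the end carbon of the isocyanide, bonded only to N11, and N11 carries the cyclopropyl ring.

As drawn, from left to right, this step is a [4+1] cycloaddition of an isocyanide to a 1,2,4,5-tetrazine.

Two bonds form, C7-C5 and C7-C3, and C7 becomes a bridge between the two chlorine-bearing carbons. N8-N4 rises to a double bond, and so does N2-N10, while C5-N8, C5-N10, N4-C3 and C3-N2 each drop to a single bond. In the product, C7 is double-bonded to N11, and both chlorines stay on their carbons.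

The saddle point and the minima on both sides were optimised at B3LYP-D3(BJ)/def2-SVP, and every other level here is a single point on those geometries. How high is the barrier at each level, and how far does the number differ from one level to the next? What does each level give for the reaction energy? Here the level is B3LYP-D3(BJ)/def2-SVP in the gas phase, energies are told in electronic energy and a barrier is measured from the separated molecules, save where something else is named.

The geometry's own level gives an 8.4 kcal/mol barrier above the separated molecules, in electronic energy at B3LYP-D3(BJ)/def2-SVP in the gas phase. Changing the basis set alone gives a 12.2 kcal/mol barrier above the separated molecules, in electronic energy at B3LYP-D3(BJ)/def2-TZVP//B3LYP-D3(BJ)/def2-SVP in the gas phase. Another functional on the original basis set returns a 3.2 kcal/mol barrier above the separated molecules, in electronic energy at PBE0-D3(BJ)/def2-SVP//B3LYP-D3(BJ)/def2-SVP in the gas phase. The next single point changes both functional and basis set and yields a 10.3 kcal/mol barrier above the separated molecules, in electronic energy at M06-2X/6-311+G(d,p)//B3LYP-D3(BJ)/def2-SVP in the gas phase. A further functional on that same basis set shows an 11.7 kcal/mol barrier above the separated molecules, in electronic energy at ωB97X-D/6-311+G(d,p)//B3LYP-D3(BJ)/def2-SVP in the gas phase. The last single point keeps this functional, with another basis set, and arrives at a 14.8 kcal/mol barrier above the separated molecules, in electronic energy at ωB97X-D/def2-TZVP//B3LYP-D3(BJ)/def2-SVP in the gas phase.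

Now the reaction energies, in the same order. The geometry's own level gives a -8.3 kcal/mol reaction energy between the separate, relaxed molecules of the two sides, in electronic energy at B3LYP-D3(BJ)/def2-SVP in the gas phase. The first single point gives a -4.0 kcal/mol reaction energy between the separate, relaxed molecules of the two sides, in electronic energy at B3LYP-D3(BJ)/def2-TZVP//B3LYP-D3(BJ)/def2-SVP in the gas phase. The second returns a -17.8 kcal/mol reaction energy between the separate, relaxed molecules of the two sides, in electronic energy at PBE0-D3(BJ)/def2-SVP//B3LYP-D3(BJ)/def2-SVP in the gas phase. The third yields a -8.2 kcal/mol reaction energy between the separate, relaxed molecules of the two sides, in electronic energy at M06-2X/6-311+G(d,p)//B3LYP-D3(BJ)/def2-SVP in the gas phase. The fourth shows a -10.2 kcal/mol reaction energy between the separate, relaxed molecules of the two sides, in electronic energy at ωB97X-D/6-311+G(d,p)//B3LYP-D3(BJ)/def2-SVP in the gas phase. The fifth arrives at a -6.7 kcal/mol reaction energy between the separate, relaxed molecules of the two sides, in electronic energy at ωB97X-D/def2-TZVP//B3LYP-D3(BJ)/def2-SVP in the gas phase.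

What remains is the size and direction of each shift in the barrier, level by level. For the first single point, in electronic energy in the gas phase, the change from B3LYP-D3(BJ)/def2-SVP to B3LYP-D3(BJ)/def2-TZVP//B3LYP-D3(BJ)/def2-SVP raises the barrier, counted from the separated molecules, by 3.8 kcal/mol. For the second, in electronic energy in the gas phase, the change from B3LYP-D3(BJ)/def2-SVP to PBE0-D3(BJ)/def2-SVP//B3LYP-D3(BJ)/def2-SVP lowers the barrier, counted from the separated molecules, by 5.2 kcal/mol. For the third, in electronic energy in the gas phase, the change from B3LYP-D3(BJ)/def2-SVP to M06-2X/6-311+G(d,p)//B3LYP-D3(BJ)/def2-SVP raises the barrier, counted from the separated molecules, by 1.9 kcal/mol. For the fourth, in electronic energy in the gas phase, the change from B3LYP-D3(BJ)/def2-SVP to ωB97X-D/6-311+G(d,p)//B3LYP-D3(BJ)/def2-SVP raises the barrier, counted from the separated molecules, by 3.3 kcal/mol. For the fifth, in electronic energy in the gas phase, the change from B3LYP-D3(BJ)/def2-SVP to ωB97X-D/def2-TZVP//B3LYP-D3(BJ)/def2-SVP raises the barrier, counted from the separated molecules, by 6.4 kcal/mol.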